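`Cl[c:8]1o[cH:1][cH:5][cH:3]1.N#C/[CH:7]=[CH:9]/Cl`

Two bonds have to be made in this step, and both are carbon-carbon bonds between the two molecules: C8-C9 forms, and C1-C7 forms. No bond of the drawn structures is lost outright. Within the five-membered ring of `Cl[c:8]1[cH:3][cH:5][cH:1]o1`, C8-C3 drops to a single bond, C5-C1 drops to a single bond, and C3-C5 rises to a double bond. In the alkene `N#C/[CH:7]=[CH:9]/Cl`, C9-C7 drops to a single bond. The whole change reads `Cl[c:8]1o[cH:1][cH:5][cH:3]1.N#C/[CH:7]=[CH:9]/Cl>>N#C[C@H:7]1[C@H:1]2O[C@:8](Cl)([CH:3]=[CH:5]2)[C@@H:9]1Cl`.

C8 bears a chlorine atom and is bonded to the ring oxygen; C1, on the other side of that oxygen, bears a hydrogen. C9 bears the alkene's chlorine atom and C7 the cyano group. In the product `N#C[C@H:7]1[C@@H:1]2[CH:5]=[CH:3][C@@:8](Cl)(O2)[C@@H:9]1Cl` the oxygen bridges C1 and C8. At the saddle point the reacting atoms form a ring of six atoms, and the approach is exo. The saddle point and the minima on both sides were optimised at B3LYP-D3(BJ)/def2-SVP; each further level enters as a single point on those structures.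

How high is the barrier at the level of the optimisation, and what does each of the other levels give for it? A convention is needed before any energy is quoted: barriers are counted from the separated molecules; unless something else is named they are given in electronic energy, in the gas phase, at B3LYP-D3(BJ)/def2-SVP. On these structures, the barrier in electronic energy above the separated molecules in the gas phase, always with the saddle point and the minima on both sides as optimised at B3LYP-D3(BJ)/def2-SVP, comes to 17.0 kcal/mol at B3LYP-D3(BJ)/def2-SVP, 20.9 kcal/mol at B3LYP-D3(BJ)/def2-TZVP, 17.1 kcal/mol at M06-2X/6-311+G(d,p), 16.9 kcal/mol at PBE0-D3(BJ)/def2-TZVP, 20.3 kcal/mol at ωB97X-D/6-311+G(d,p) and 19.7 kcal/mol at ωB97X-D/def2-SVP.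

What do the same levels give for the reaction energy? The level of the optimisation yields a reaction energy of -10.4 kcal/mol in electronic energy between the separate, relaxed molecules of the two sides at B3LYP-D3(BJ)/def2-SVP in the gas phase. With the second basis set for this level's name comes a reaction energy of -6.0 kcal/mol in electronic energy between the separate, relaxed molecules of the two sides at B3LYP-D3(BJ)/def2-TZVP//B3LYP-D3(BJ)/def2-SVP in the gas phase. Next stands a reaction energy of -16.1 kcal/mol in electronic energy between the separate, relaxed molecules of the two sides at M06-2X/6-311+G(d,p)//B3LYP-D3(BJ)/def2-SVP in the gas phase. Then there is a reaction energy of -15.2 kcal/mol in electronic energy between the separate, relaxed molecules of the two sides at PBE0-D3(BJ)/def2-TZVP//B3LYP-D3(BJ)/def2-SVP in the gas phase. The two remaining levels give a reaction energy of -15.6 kcal/mol in electronic energy between the separate, relaxed molecules of the two sides at ωB97X-D/6-311+G(d,p)//B3LYP-D3(BJ)/def2-SVP in the gas phase and a reaction energy of -15.5 kcal/mol in electronic energy between the separate, relaxed molecules of the two sides at ωB97X-D/def2-SVP//B3LYP-D3(BJ)/def2-SVP in the gas phase.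

How does each barrier stand against that of the optimisation's own level? In the order already used, going from B3LYP-D3(BJ)/def2-SVP to B3LYP-D3(BJ)/def2-TZVP//B3LYP-D3(BJ)/def2-SVP, in electronic energy in the gas phase, raises the barrier, counted from the separated molecules, by 3.9 kcal/mol. Going from B3LYP-D3(BJ)/def2-SVP to M06-2X/6-311+G(d,p)//B3LYP-D3(BJ)/def2-SVP, in electronic energy in the gas phase, moves the barrier, counted from the separated molecules, by 0.2 kcal/mol, which counts as about the same. Going from B3LYP-D3(BJ)/def2-SVP to PBE0-D3(BJ)/def2-TZVP//B3LYP-D3(BJ)/def2-SVP, in electronic energy in the gas phase, moves the barrier, counted from the separated molecules, by 0.1 kcal/mol, which counts as about the same. Going from B3LYP-D3(BJ)/def2-SVP to ωB97X-D/6-311+G(d,p)//B3LYP-D3(BJ)/def2-SVP, in electronic energy in the gas phase, raises the barrier, counted from the separated molecules, by 3.4 kcal/mol. Going from B3LYP-D3(BJ)/def2-SVP to ωB97X-D/def2-SVP//B3LYP-D3(BJ)/def2-SVP, in electronic energy in the gas phase, raises the barrier, counted from the separated molecules, by 2.8 kcal/mol.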